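Two bonds have to be made in `Br[C:5](/[CH:9]=[CH:2]/CCCC[CH:6]=[CH2:8])=[CH2:4]>>Br[C:5]1=[CH:9][C@@H:2]2CCCC[C@@H:6]2[CH2:8][CH2:4]1`: C2-C6 and C4-C8. Nothing has to break outright, but C2-C9, C5-C4 and C6-C8 each drop to a single bond, and C9-C5 rises to a double bond. Reading along the chain, C5 carries the bromine, with C4 as a methylene end on one side and C9 on the other. C9 is double-bonded to C2, four methylene carbons run from C2 to C6, and C6 ends in the double bond to C8. As drawn, from left to right, this step is an intramolecular Diels-Alder reaction.

Making C2-C6 closes a six-membered ring through those four methylene carbons. Making C4-C8 closes another six-membered ring, built from C2, C9, C5, C4, C8 and C6. The bromine stays on C5, which ends up in the one double bond left in the product, C9-C5.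

Before planning around a step like this, I want a height for it, and I want to see how much that height depends on the method. The saddle point and the minima on both sides were optimised at B3LYP-D3(BJ)/def2-SVP. The saddle point has the cis shape: the two rings meet at a reacting carbon-carbon bond, and the ring fusion there is cis. Three other levels come in as single points on those same geometries: M06-2X/6-31G(d), PBE0-D3(BJ)/def2-SVP and ωB97M-V/def2-TZVP. What does each of them do to the barrier? How high is the barrier at each? Where does the product lie at each? Unless something else is named, an energy here is an electronic energy at B3LYP-D3(BJ)/def2-SVP in the gas phase and a barrier is counted from the reactant at its lowest located minimum.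

The shifts come first. For the first single point, in electronic energy in the gas phase, the change from B3LYP-D3(BJ)/def2-SVP to M06-2X/6-31G(d)//B3LYP-D3(BJ)/def2-SVP raises the barrier, counted from the reactant at its lowest located minimum, by 1.9 kcal/mol. For the second, in electronic energy in the gas phase, the change from B3LYP-D3(BJ)/def2-SVP to PBE0-D3(BJ)/def2-SVP//B3LYP-D3(BJ)/def2-SVP lowers the barrier, counted from the reactant at its lowest located minimum, by 1.9 kcal/mol. For the third, in electronic energy in the gas phase, the change from B3LYP-D3(BJ)/def2-SVP to ωB97M-V/def2-TZVP//B3LYP-D3(BJ)/def2-SVP raises the barrier, counted from the reactant at its lowest located minimum, by 5.8 kcal/mol.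

Now the heights themselves, starting from the level of the geometries. The calculation gives a barrier of 22.6 kcal/mol in electronic energy above the reactant at its lowest located minimum at B3LYP-D3(BJ)/def2-SVP in the gas phase. Next comes a barrier of 24.5 kcal/mol in electronic energy above the reactant at its lowest located minimum at M06-2X/6-31G(d)//B3LYP-D3(BJ)/def2-SVP in the gas phase. Then stands a barrier of 20.7 kcal/mol in electronic energy above the reactant at its lowest located minimum at PBE0-D3(BJ)/def2-SVP//B3LYP-D3(BJ)/def2-SVP in the gas phase. The last of the four is a barrier of 28.4 kcal/mol in electronic energy above the reactant at its lowest located minimum at ωB97M-V/def2-TZVP//B3LYP-D3(BJ)/def2-SVP in the gas phase.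

Now the other end of the path, the bicyclic product. The optimised minima yield a -42.7 kcal/mol reaction energy in electronic energy between the reactant and the product, each at its lowest located minimum at B3LYP-D3(BJ)/def2-SVP in the gas phase. Next comes a -48.5 kcal/mol reaction energy in electronic energy between the reactant and the product, each at its lowest located minimum at M06-2X/6-31G(d)//B3LYP-D3(BJ)/def2-SVP in the gas phase. Then stands a -52.9 kcal/mol reaction energy in electronic energy between the reactant and the product, each at its lowest located minimum at PBE0-D3(BJ)/def2-SVP//B3LYP-D3(BJ)/def2-SVP in the gas phase. The last of the four is a -44.2 kcal/mol reaction energy in electronic energy between the reactant and the product, each at its lowest located minimum at ωB97M-V/def2-TZVP//B3LYP-D3(BJ)/def2-SVP in the gas phase.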